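Look at the drawing and you find an acetyl group and a methyl group on one ring carbon, and an acetoxy group on the ring carbon two bonds along: `CC(=O)O[C:3]1=[CH:2][C@:6](C)([C:7](C)=O)[CH:8]=[CH:9]1>>CC(=O)O[C:3]1=[CH:9][C@@H:8]([C:7](C)=O)[C:6](C)=[CH:2]1`.

As drawn, from left to right, this step is a [1,5]-sigmatropic shift of an acyl group around a cyclopentadiene ring.

Which ring carbon carries the acetyl group? It is C6, the ring atom with four carbon neighbours: C2 and C8 in the ring, the methyl carbon, and C7, the carbonyl carbon of the acetyl group. C6 is also a stereocentre as drawn. What stands next to C6? On one side you have C2, with one hydrogen, double-bonded to C3, and C3 holds the acetoxy group through its oxygen. On the other side you have C8, with one hydrogen, double-bonded to C9, which also has one hydrogen and closes the five-membered ring through its single bond to C3.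

Which bonds change? C7-C6 breaks, and the new bond C7-C8 forms. In the same step the ring's other bonds are redrawn: C6-C2 rises to a double bond, C9-C3 rises to a double bond, C8-C9 drops to a single bond, and C3-C2 drops to a single bond.

And what is new in the product? C8 is now the stereocentre, holding the acetyl group and one hydrogen, and C6 has the methyl group as its one substituent, beside its new double bond to C2. The acetoxy group stands on C3 in the product too, now at the end of the new double bond to C9.

B3LYP-D3(BJ)/def2-SVP, gas phase, for energies, geometries and harmonic frequencies alike; in this class one molecule passes through the saddle point, and both barriers count from the reactant at its lowest located minimum. Vibrations keep half a quantum each even at absolute zero: the zero-point energy; its change on the way to the saddle point goes into the barrier. 26.9 kcal/mol in electronic energy, 25.5 kcal/mol with zero-point energy: a correction of -1.4 kcal/mol. 145 reactions counted for the class: a median correction of -1.0 kcal/mol, four in five between -1.5 kcal/mol and -0.8 kcal/mol. A margin of 0.5 kcal/mol around the electronic barrier less 1.0 kcal/mol took in at least four in five of these reactions: keep it for a further reaction. Here: 26.9 kcal/mol less 1.0 kcal/mol leaves 25.9 kcal/mol, against 25.5 kcal/mol computed: 0.4 kcal/mol apart, inside the margin.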